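In `C[C:1](=[CH2:8])[C:2](F)=[CH2:6].Fc1cccc(C[CH:5]=[O:9])c1>>C[C:1]1=[C:2](F)[CH2:6][C@H:5](Cc2cccc(F)c2)[O:9][CH2:8]1`, the two inner carbons of the diene carry the substituents: a fluorine on C2 and a methyl group on C1. Its two ends, C6 and C8, are bare methylene carbons. The aldehyde carbon C5 bears one hydrogen and a methylene link to a fluorinated benzene ring, and O9 is the carbonyl oxygen. Two bonds form, C6-C5 and C8-O9, and they close a six-membered ring. C2-C1 rises to a double bond, while C6-C2, C1-C8 and C5-O9 each drop to a single bond.

The step drawn here, read from left to right, is a hetero-Diels-Alder reaction of a diene with a heterodienophile.

From the structures one would expect the aldehyde to be a poor partner for the diene, with no Lewis acid present to activate it. The forecaster reasoned that the fluorine on C2 would leave the diene only modestly nucleophilic, and that the methyl group on C1 would help a little. The forecaster concluded that neither partner would ease the step. For the energy of reaction, the forecaster reasoned that two pi bonds would be exchanged for two sigma bonds. The forecaster thought that giving up the strong carbonyl pi bond would release less energy than in an all-carbon case, and it expected a step that still runs downhill.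

The setting, unless another is named: electronic energy, ωB97M-V/def2-TZVP//B3LYP-D3(BJ)/def2-SVP, the gas phase, with a barrier measured from the separated molecules. The saddle point of the calculation is endo, its reacting atoms forming a ring of six atoms. The calculation gives a barrier of 22.8 kcal/mol at ωB97M-V/def2-TZVP//B3LYP-D3(BJ)/def2-SVP in the gas phase, in electronic energy, above the separated molecules. The blind forecast of 29.0 kcal/mol for the barrier in electronic energy above the separated molecules at ωB97M-V/def2-TZVP//B3LYP-D3(BJ)/def2-SVP in the gas phase proved 6.2 kcal/mol too high.

A second zero lies at the complex that the partners form. The same saddle point shows a barrier of 27.2 kcal/mol at ωB97M-V/def2-TZVP//B3LYP-D3(BJ)/def2-SVP in the gas phase, in electronic energy, above the complex of the two partners. How far apart do the two zeros lie on the level of the optimised structures? Counted from the complex of the two partners the barrier in electronic energy at B3LYP-D3(BJ)/def2-SVP in the gas phase is 7.0 kcal/mol higher than counted from the separated molecules. The depth of the complex is no sharp number here: in a double-zeta basis close partners borrow each other's basis functions, and that lowers both the complex and the transition state by a few kcal/mol against the separated molecules.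

Now the energies change while the structures stay. Level after level on the same structures (the saddle point and the minima on both sides, from B3LYP-D3(BJ)/def2-SVP), the barrier in electronic energy above the separated molecules in the gas phase reads 15.0 kcal/mol at B3LYP-D3(BJ)/def2-SVP, 21.6 kcal/mol at M06-2X/6-311+G(d,p), 23.5 kcal/mol at ωB97X-D/def2-TZVP and 22.8 kcal/mol at ωB97M-V/def2-TZVP. Against the geometry's own level, the first shift is this one: going from B3LYP-D3(BJ)/def2-SVP to M06-2X/6-311+G(d,p)//B3LYP-D3(BJ)/def2-SVP, in electronic energy in the gas phase, raises the barrier, counted from the separated molecules, by 6.6 kcal/mol. The second belongs beside it: going from B3LYP-D3(BJ)/def2-SVP to ωB97X-D/def2-TZVP//B3LYP-D3(BJ)/def2-SVP, in electronic energy in the gas phase, raises the barrier, counted from the separated molecules, by 8.5 kcal/mol.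

Continuum solvent comes last. With one treatment of the polar medium, at B3LYP-D3(BJ)/def2-SVP, in electronic energy, a conductor-like polarizable continuum model of acetonitrile in place of the gas phase raises the barrier, counted from the separated molecules, by 1.9 kcal/mol. A second treatment of that medium is also available: at B3LYP-D3(BJ)/def2-SVP, in electronic energy, the SMD (solvation model based on density) continuum model of acetonitrile in place of the gas phase raises the barrier, counted from the separated molecules, by 1.7 kcal/mol. With the other solvent, at B3LYP-D3(BJ)/def2-SVP, in electronic energy, the SMD (solvation model based on density) continuum model of toluene in place of the gas phase raises the barrier, counted from the separated molecules, by 1.5 kcal/mol.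

The step ends at the ring. It has a -29.1 kcal/mol reaction energy at ωB97M-V/def2-TZVP//B3LYP-D3(BJ)/def2-SVP in the gas phase, in electronic energy, between the separate, relaxed molecules of the two sides. The blind forecast of -18.0 kcal/mol for the reaction energy in electronic energy between the separate, relaxed molecules of the two sides at ωB97M-V/def2-TZVP//B3LYP-D3(BJ)/def2-SVP in the gas phase proved 11.1 kcal/mol too high. The path has a -21.3 kcal/mol reaction energy at ωB97M-V/def2-TZVP//B3LYP-D3(BJ)/def2-SVP in the gas phase, in electronic energy, between the minima at the two ends of the path. The same path shows a -20.3 kcal/mol reaction energy at B3LYP-D3(BJ)/def2-SVP in the gas phase, in electronic energy, between the minima at the two ends of the path.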